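Look at what you have on the board: `C=C[N:7]=[N+:5]=[N-:2]` and `CCCC[C:3]#[CH:6]`. Which groups sit at the reacting atoms? In the azide, a vinyl group hangs on N7, N5 stands in the middle of the chain, and N2 is the bare terminal nitrogen. In the alkyne, C3 carries the butyl chain and C6 carries a hydrogen. Two nitrogen-carbon bonds must close a ring between these two molecules. How many ways can they meet? Two.

The substituted carbon at terminal nitrogen path is drawn as `C=C[N:7]=[N+:5]=[N-:2].CCCC[C:3]#[CH:6]>>C=C[n:7]1[n:5][n:2][c:3](CCCC)[cH:6]1`. Here N7-C6 and N2-C3 form, and the product is `C=C[n:7]1[cH:6][c:3](CCCC)[n:2][n:5]1`. In that ring, C6 with its hydrogen stands next to N7, and the butyl chain sits on C3, joined to N2. The substituted carbon at substituted nitrogen path is drawn as `C=C[N:7]=[N+:5]=[N-:2].CCCC[C:3]#[CH:6]>>C=C[n:7]1[n:5][n:2][cH:6][c:3]1CCCC`. Here N7-C3 and N2-C6 form, and the product is `C=Cn1nncc1CCCC`. In that ring, the butyl chain and the vinyl group stand on neighbouring atoms. Either way the product is a five-membered ring.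

What would you forecast from the drawing alone? The forecaster thought that the best orbital match would pair C6 with N2 and C3 with N7. The forecaster judged that this orbital preference would be small. The forecaster reasoned that butyl and vinyl on adjacent ring atoms would already be felt at the transition state. A hydrogen beside N7 should cost nothing. The forecaster expected that the substituted carbon at terminal nitrogen path would have the lower barrier.

The setting, unless another is named: electronic energy, ωB97M-V/def2-TZVP//B3LYP-D3(BJ)/def2-SVP, the gas phase, with a barrier measured from the separated molecules. Now the two barriers. The blind forecast that the substituted carbon at terminal nitrogen path would have the lower barrier does not hold: the barrier in electronic energy above the separated molecules at ωB97M-V/def2-TZVP//B3LYP-D3(BJ)/def2-SVP in the gas phase on the substituted carbon at substituted nitrogen path, 20.4 kcal/mol, and that on the substituted carbon at terminal nitrogen path, 20.9 kcal/mol, are about the same.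

Next, walk each path to its transition state. How far apart do the reacting atoms stand there? N7-C6 at the transition state of the substituted carbon at terminal nitrogen path, 2.21 Å, is longer than N2-C3, 2.15 Å. Distance is one measure of progress and bond order is another: bond orders are Wiberg bond orders in the IAO basis, at B3LYP-D3(BJ)/def2-SVP. At the transition state of the substituted carbon at terminal nitrogen path, N2-C3 and N7-C6 are about equally far along. Now turn to the rival path. N7-C3 at the transition state of the substituted carbon at substituted nitrogen path, 2.25 Å, is longer than N2-C6, 2.12 Å.

Do the two paths differ in how far their new bonds have come? The mean share of their change in bond order that the two forming bonds have made at the transition state of the substituted carbon at substituted nitrogen path, 22%, and that at the transition state of the substituted carbon at terminal nitrogen path, 22%, are about the same. And how evenly do the two forming bonds move on each path? The synchronicity at the transition state of the substituted carbon at terminal nitrogen path, 0.97, is larger than that at the transition state of the substituted carbon at substituted nitrogen path, 0.89. Where on the path does each transition state stand? The transition state is early in both paths.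

What about the two products? The reaction energy in electronic energy between the separate, relaxed molecules of the two sides at ωB97M-V/def2-TZVP//B3LYP-D3(BJ)/def2-SVP in the gas phase on the substituted carbon at substituted nitrogen path, -71.6 kcal/mol, and that on the substituted carbon at terminal nitrogen path, -72.0 kcal/mol, are about the same.

Now set the two barriers side by side. The barrier in electronic energy above the separated molecules at ωB97M-V/def2-TZVP//B3LYP-D3(BJ)/def2-SVP in the gas phase of the substituted carbon at terminal nitrogen path and that of the substituted carbon at substituted nitrogen path lie 0.5 kcal/mol apart, which counts as about the same. The substituted carbon at substituted nitrogen path and the substituted carbon at terminal nitrogen path lie too close to name a winner. Finally, the barrier in electronic energy above the separated molecules at B3LYP-D3(BJ)/def2-SVP in the gas phase on the substituted carbon at substituted nitrogen path, 14.1 kcal/mol, and that on the substituted carbon at terminal nitrogen path, 14.6 kcal/mol, are about the same.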